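What sits on the reacting atoms? In `N=[C:9]=[O:1]` the central carbon C9 carries a double bond to O1 and a double bond to a nitrogen that bears one hydrogen. In `C=[CH2:7]` the carbon C7 carries H7 and a double bond to the second carbon. The reaction as drawn is `N=[C:9]=[O:1].C=[CH2:7]>>[H]/N=[CH:9]\[O:1][CH:7]=C`. In `[H]/N=[CH:9]\[O:1][CH:7]=C`, O1 joins C9 to C7 by single bonds, C9 carries the former H7 and a double bond to the nitrogen, and C7 keeps its double bond to the second carbon.

Which bonds must change? Two bonds form, C9-H7 and C7-O1. C7-H7 breaks, and C9-O1 drops to a single bond. C7, H7, C9 and O1 make up the ring of four atoms at the transition state.

What would one expect from these structures? The forecaster reasoned that the C7-H7 bond is strong and that ethene offers nothing to make H7 mobile. It reasoned that the hydrogen transfer across the four-membered ring would set the height of the barrier. The forecaster expected O1 to begin bonding to C7 first, with the alkene pi system donating toward it. It reasoned that H7 would migrate to C9 only once that contact was well developed. The forecaster concluded that the transition state would be late, since the hardest event would come after C7-O1 had largely formed. The forecaster inferred that this sequence would give a path in two stages.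

Now for the calculation. Unless something else is named, an energy here is an electronic energy at B3LYP-D3(BJ)/def2-SVP in the gas phase, and a barrier is counted from the complex of the two partners. Bond orders are Wiberg bond orders in the IAO basis and charges are IAO charges.

How do C9-H7, C7-O1 and C7-H7 stand on the way up? 26% into the stretch of the path in which the bonds change, the electronic energy at B3LYP-D3(BJ)/def2-SVP in the gas phase stands at 77.3 kcal/mol above the complex of the two partners; C9-H7 is 1.54 Å long (bond order 0.14), C7-O1 is 1.99 Å long (0.11), C7-H7 is 1.15 Å long (0.75).

How high is the barrier? In the calculation the climb comes out as a 98.7 kcal/mol barrier in electronic energy above the complex of the two partners at ωB97M-V/def2-TZVP//B3LYP-D3(BJ)/def2-SVP in the gas phase. Beside it stands a 96.6 kcal/mol barrier in electronic energy above the complex of the two partners at B3LYP-D3(BJ)/def2-SVP in the gas phase. The blind forecast of 48.0 kcal/mol for the barrier in electronic energy above the complex of the two partners at B3LYP-D3(BJ)/def2-SVP in the gas phase lies 48.6 kcal/mol under the calculated value.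

Where does the transition state lie? The transition state comes at 44% of the stretch of the path in which the bonds change. The blind forecast that the transition state would be late does not hold: judged by how far the bond changes have come at the transition state, 51% on average (under 40% early, over 60% late), the transition state is central; the per cent of the stretch says where it lies on the way, which is another measure.

Do the bonds change together or one after the other? The blind forecast that C7-O1 would change before C9-H7 along the path has the numbers leaning against it: they put C9-H7 ahead, though not by enough on every measure for a firm call. C7-H7 reaches half of its change at 39% of the stretch of the path in which the bonds change, C9-H7 reaches half of its change at 43% of that stretch, and C7-O1 reaches half of its change at 51% of that stretch.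

Now the shape of the path. The blind forecast that the path would run in two stages does not hold: the path has a single stage.

And where do C9-H7, C7-O1 and C7-H7 stand at the close of the stretch? 100% into the stretch of the path in which the bonds change, the electronic energy at B3LYP-D3(BJ)/def2-SVP in the gas phase stands at 35.0 kcal/mol above the complex of the two partners; C9-H7 is 1.11 Å long (bond order 0.89), C7-O1 is 1.52 Å long (0.90), C7-H7 is 2.06 Å long (0.01).

At 100% of that stretch the path is not yet at its end: the energy there lies 25.2 kcal/mol above the minimum at the product end of the path. The calculation gives a reaction energy of 9.8 kcal/mol in electronic energy between the minima at the two ends of the path at B3LYP-D3(BJ)/def2-SVP in the gas phase.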